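`COC/[C:8](C)=[S+:4]/[O-:6].FC(F)(F)[C:7]#[CH:1]>>COC[C@:8]1(C)[S:4][O:6][C:7](C(F)(F)F)=[CH:1]1`

`C/[C:8](C1OCCO1)=[S+:4]\[O-:6].FC(F)(F)[C:7]#[CH:1]>>C[C@@:8]1(C2OCCO2)[S:4][O:6][C:7](C(F)(F)F)=[CH:1]1`

Taken from left to right as drawn, the one reaction is a 1,3-dipolar cycloaddition of a sulfine (a thiocarbonyl oxide) to an alkyne and so is the other.

The single change between the two structures lies in the group on C8: the methoxymethyl member carries a methoxymethyl group there, the 1,3-dioxolan-2-yl member a 1,3-dioxolan-2-yl group. On the left-hand side of each reaction stand two molecules. One is the sulfine, in which C8 bears a methyl group and the varied group and is double-bonded to S4, with a formal positive charge on S4 and a formal negative charge on O6. The other is the alkyne, whose C1-C7 triple bond has a hydrogen on C1 and a trifluoromethyl group on C7. On the right-hand side of each reaction stands one molecule, with a five-membered ring of C8, S4, O6, C7 and C1 and no formal charges. Two bonds are new on that side: C8-C1 and O6-C7. C8-S4 drops to a single bond, and C1-C7 is drawn there as a double bond. The varied group sits directly on C8, an atom whose bonds change, on both sides: on the sulfine carbon at the left, and on the ring carbon bonded to S4 and C1 at the right. In the methoxymethyl member it is attached through a methylene carbon bearing the methoxy oxygen; in the 1,3-dioxolan-2-yl member, through a carbon bearing the two oxygens of a second five-membered ring.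

Neither the kind of energy nor the medium changes: each number is an electronic reaction energy in the gas phase; reactants and products keep the structures optimised at B3LYP-D3(BJ)/def2-SVP, at whichever level their energy is computed; reaction energies are ranked with their signs, the more negative being the lower, and not ranked at 1.0 kcal/mol or less apart; both reaction energies are defined alike: the difference between the separate, relaxed molecules of the two sides, with the left-hand side subtracted. At B3LYP-D3(BJ)/def2-SVP the reaction energy of the methoxymethyl member is -65.3 kcal/mol and that of the 1,3-dioxolan-2-yl member -68.2 kcal/mol; the difference comes to 2.9 kcal/mol, and the lower value belongs to the 1,3-dioxolan-2-yl member. The methoxymethyl member's reaction energy at ωB97M-V/def2-TZVP amounts to -54.1 kcal/mol, the 1,3-dioxolan-2-yl member's to -56.9 kcal/mol; the two differ by 2.8 kcal/mol, with the 1,3-dioxolan-2-yl member the lower. The 1,3-dioxolan-2-yl member's reaction energy less the methoxymethyl member's equals the energy of an exchange on paper, in which the 1,3-dioxolan-2-yl member's reaction runs forwards and the methoxymethyl member's backwards. The step from B3LYP-D3(BJ)/def2-SVP to ωB97M-V/def2-TZVP changes the reaction energy of the methoxymethyl member by +11.2 kcal/mol and that of the 1,3-dioxolan-2-yl member by +11.3 kcal/mol; the difference was -2.9 kcal/mol and becomes -2.8 kcal/mol: a change of 0.1 kcal/mol. In this class, where 566 pairs of 461 reactions are counted, a pair's difference changes by a median of 0.6 kcal/mol, against 11.6 kcal/mol for a reaction energy alone, both as sizes; in eight pairs out of ten the change is 1.8 kcal/mol or less; for the 435 pairs that can be ranked at B3LYP-D3(BJ)/def2-SVP, the ranking at ωB97M-V/def2-TZVP is the same in 374, reversed in none and too close to call in 61; this pair was itself counted. Looking ahead to the next pair of this class, no correction is applied: the difference at B3LYP-D3(BJ)/def2-SVP is taken over at ωB97M-V/def2-TZVP, and eight times out of ten that misses by 1.8 kcal/mol or less; of the 435 ranked pairs the ranking survives in 374; one reaction energy alone shifts by 11.6 kcal/mol in the median, at least double the 0.6 kcal/mol of a difference; whether either level is right in itself, these counts do not say. Held against that rule, this pair's difference changes by 0.1 kcal/mol, within the rule's 1.8 kcal/mol; the ranking is the same both times: the 1,3-dioxolan-2-yl member lies lower at B3LYP-D3(BJ)/def2-SVP and at ωB97M-V/def2-TZVP.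

How often such an estimate holds was counted on some computed cases of the class; for further cases it may hold less often.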